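Exam question: what happens to the atoms of this one molecule in the step, what barrier does the step carry, and where does that barrier stand among steps of its kind?

As drawn in `N/[CH:9]=[C:5](/O)C[C:3](O)=[O:4]>>N[C@@H:9]1[O:4][C@:3]2(O)C[C@@:5]21O`, C9 bears an amino group and one hydrogen, C5 bears a hydroxyl group, and the two carbons share the double bond C5-C9; a methylene group links C5 to C3, the carbon of a carboxylic acid group, whose carbonyl oxygen is O4. The steps classed with this one are steps that start from one molecule, taken from a public data set and computed anew; they share one pattern of bonds with it: a carbon-carbon bond forms, a carbon-oxygen bond forms, a carbon-carbon double bond becomes a single bond and a carbon-oxygen double bond becomes a single bond. For the class it counts which bonds change and which of them share an atom, nothing else in the molecule; no member has more than 9 non-hydrogen atoms.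

The reactant is an open chain of four carbons. The bond C3-C5 forms across the methylene carbon, and the bond C9-O4 forms between the amino-bearing carbon and the carbonyl oxygen. C5-C9 drops to a single bond, and C3-O4 drops to a single bond. At the saddle point the reacting atoms C3, O4, C9 and C5 form a ring of four atoms.

The product is bicyclic: a three-membered carbon ring of C3, C5 and the methylene carbon shares the bond C3-C5 with a four-membered ring of C3, O4, C9 and C5. In it C3 bears a hydroxyl group and the ring oxygen O4, C5 a hydroxyl group, and C9 an amino group, one hydrogen and O4.

Both barriers are electronic energies in the gas phase, counted from the minimum at the reactant end of the path, on geometries from B3LYP-D3(BJ)/def2-SVP. The barrier of this step: 74.6 kcal/mol at M06-2X/def2-TZVP; 73.5 kcal/mol at ωB97M-V/def2-TZVP; the move, -1.1 kcal/mol. In its class, 118 steps computed alike, the same change comes to -1.8 kcal/mol in the median and to between -2.7 kcal/mol and -0.7 kcal/mol in eight of ten: this step lies inside that span. With the median of the class added, the barrier at M06-2X/def2-TZVP met the one at ωB97M-V/def2-TZVP within 1.1 kcal/mol in eight of ten or more of the counted steps; the same sum and allowance serve for a next step computed alike. With nothing added this step's barriers at M06-2X/def2-TZVP and at ωB97M-V/def2-TZVP lie 1.1 kcal/mol apart; once the median is added the distance is 0.7 kcal/mol (the sum: 72.8 kcal/mol): within the allowance. This step is one of the 118 steps counted.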